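Note to self, barrier bookkeeping for one saddle point. Start with the drawing: `[CH3:8][OH:9].c1ccc(/[N:6]=[CH:1]/c2ccco2)cc1>>[CH2:8]=[O:9].c1ccc([NH:6][CH2:1]c2ccco2)cc1`. In the alcohol, C8 has three hydrogens, one of them H8, and is bonded to O9, whose only other neighbour is H9. In the imine, C1 holds a furan ring and one hydrogen, and N6 holds a phenyl ring and no hydrogen at all. On the right, C1 has picked up H8 and N6 has picked up H9. Reading the two sides against each other: H8-C8 breaks and H8-C1 forms, O9-H9 breaks and H9-N6 forms. C8-O9 rises to a double bond and C1-N6 drops to a single bond. The furan ring and the phenyl ring are drawn alike on both sides.

The step drawn here, read from left to right, is an uncatalysed transfer of two hydrogens from an alcohol to an imine.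

How high is the saddle point between these two ends? Counted from where? What happens to that number when the method changes on fixed structures, and when a continuum medium is switched on? And where does the step end up?

Before any number: energies are given in electronic energy at ωB97M-V/def2-TZVP//B3LYP-D3(BJ)/def2-SVP in the gas phase, unless something else is named, and a barrier is counted from the separated molecules. The computed saddle point has a 30.4 kcal/mol barrier in electronic energy above the separated molecules at ωB97M-V/def2-TZVP//B3LYP-D3(BJ)/def2-SVP in the gas phase. The other starting point is the minimum at the reactant end of the path, the complex of the two partners. Here the same saddle point has a 39.4 kcal/mol barrier in electronic energy above the complex of the two partners at ωB97M-V/def2-TZVP//B3LYP-D3(BJ)/def2-SVP in the gas phase.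

How far apart do the two zeros lie at the level of the geometries? Counted from the complex of the two partners the barrier in electronic energy at B3LYP-D3(BJ)/def2-SVP in the gas phase is 15.8 kcal/mol higher than counted from the separated molecules. Keep basis-set superposition in mind: with a double-zeta basis, partners that sit close use each other's basis functions, so the complex and the saddle point both come out a few kcal/mol too low relative to the separated molecules.

Now leave the structures alone and change only the method. Side by side, keeping the structures of the saddle point and of the minima on both sides as B3LYP-D3(BJ)/def2-SVP gave them, the barrier in electronic energy above the separated molecules in the gas phase is 20.1 kcal/mol at B3LYP-D3(BJ)/def2-SVP, 29.1 kcal/mol at B3LYP/6-31G(d), 24.2 kcal/mol at ωB97X-D/def2-SVP, 28.9 kcal/mol at ωB97X-D/def2-TZVP and 30.4 kcal/mol at ωB97M-V/def2-TZVP. Each of these has its own shift against the level of the geometries, worth noting one by one. To begin with, going from B3LYP-D3(BJ)/def2-SVP to B3LYP/6-31G(d)//B3LYP-D3(BJ)/def2-SVP, in electronic energy in the gas phase, raises the barrier, counted from the separated molecules, by 9.0 kcal/mol. Next, going from B3LYP-D3(BJ)/def2-SVP to ωB97X-D/def2-SVP//B3LYP-D3(BJ)/def2-SVP, in electronic energy in the gas phase, raises the barrier, counted from the separated molecules, by 4.0 kcal/mol. Then, going from B3LYP-D3(BJ)/def2-SVP to ωB97X-D/def2-TZVP//B3LYP-D3(BJ)/def2-SVP, in electronic energy in the gas phase, raises the barrier, counted from the separated molecules, by 8.7 kcal/mol.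

Last comes the medium: two solvents, two continuum models each. For the first solvent, going from the gas phase to a conductor-like polarizable continuum model of acetonitrile at B3LYP-D3(BJ)/def2-SVP, in electronic energy, raises the barrier, counted from the separated molecules, by 1.8 kcal/mol, and going from the gas phase to the SMD (solvation model based on density) continuum model of acetonitrile at B3LYP-D3(BJ)/def2-SVP, in electronic energy, raises the barrier, counted from the separated molecules, by 1.4 kcal/mol. For the second, going from the gas phase to a conductor-like polarizable continuum model of toluene at B3LYP-D3(BJ)/def2-SVP, in electronic energy, raises the barrier, counted from the separated molecules, by 1.1 kcal/mol, and going from the gas phase to the SMD (solvation model based on density) continuum model of toluene at B3LYP-D3(BJ)/def2-SVP, in electronic energy, moves the barrier, counted from the separated molecules, by 0.8 kcal/mol, which counts as about the same.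

That leaves the far end of the path. The calculation gives a 3.4 kcal/mol reaction energy in electronic energy between the minima at the two ends of the path at ωB97M-V/def2-TZVP//B3LYP-D3(BJ)/def2-SVP in the gas phase. The path shows a 7.9 kcal/mol reaction energy in electronic energy between the minima at the two ends of the path at B3LYP-D3(BJ)/def2-SVP in the gas phase.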